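Student: What is the barrier of this step, and how can one saddle point carry several different numbers?

Tutor: Start with the step as drawn, `Cl[C:7]#[N+:9][N-:4]c1ccccc1.CN(C)[CH:5]=[CH2:1]>>CN(C)[C@H:5]1[C:7](Cl)=[N:9][N:4](c2ccccc2)[CH2:1]1`. On one partner, chlorine sits on C7, which has a triple bond to N9. N9 carries a formal positive charge, and N4 carries a formal negative charge and the phenyl group. On the other partner, C5 bears the dimethylamino group and C1 is a bare methylene end. Two bonds form, C7-C5 and N4-C1, while C5-C1 drops to a single bond and C7-N9 drops to a double bond. The product is a five-membered ring.

The step drawn here, read from left to right, is a 1,3-dipolar cycloaddition of a nitrile imine to an alkene.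

From the structures alone, the forecaster reasoned that chlorine would make C7 a more electrophilic end of the dipole. It reasoned that the electron-rich alkene should meet a small frontier-orbital gap and that the barrier should benefit. It thought that joining the nucleophilic C1 to N4 would be the less favorable pairing. It expected the C7-C5 bond to run ahead of N4-C1, with some charge separation. The forecaster reasoned that two pi bonds would be traded for two sigma bonds. It expected the product to lie below the reactants, since one of those pi bonds would belong to a high-energy dipole.

Now for the climb itself. Here the level is ωB97M-V/def2-TZVP//B3LYP-D3(BJ)/def2-SVP in the gas phase, energies are told in electronic energy and a barrier is measured from the separated molecules, save where something else is named. The calculation finds a barrier of 4.2 kcal/mol at ωB97M-V/def2-TZVP//B3LYP-D3(BJ)/def2-SVP in the gas phase, in electronic energy, above the separated molecules. On the height of this climb, the blind forecast of 9.0 kcal/mol for the barrier in electronic energy above the separated molecules at ωB97M-V/def2-TZVP//B3LYP-D3(BJ)/def2-SVP in the gas phase was 4.8 kcal/mol too high.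

That is the bare electronic number, and the other kinds of energy start from it. Zero-point energy is the next term, and with it the saddle point shows a barrier of 5.0 kcal/mol at ωB97M-V/def2-TZVP//B3LYP-D3(BJ)/def2-SVP in the gas phase, in electronic energy with zero-point energy, above the separated molecules.

The enthalpy of activation is the difference in enthalpy between the saddle point and the starting molecules, which includes zero-point and thermal energy. For this step it comes to a barrier of 4.7 kcal/mol at ωB97M-V/def2-TZVP//B3LYP-D3(BJ)/def2-SVP in the gas phase, in enthalpy, above the separated molecules.

Free energy is the next kind, and here the climb comes out as a barrier of 17.7 kcal/mol at ωB97M-V/def2-TZVP//B3LYP-D3(BJ)/def2-SVP in the gas phase, in free energy (harmonic, 1 atm), above the separated molecules. Treating the low modes differently gives a barrier of 18.7 kcal/mol at ωB97M-V/def2-TZVP//B3LYP-D3(BJ)/def2-SVP in the gas phase, in free energy (low modes after Grimme, 1 atm), above the separated molecules. The standard state is the last switch, and changing it gives a barrier of 15.8 kcal/mol at ωB97M-V/def2-TZVP//B3LYP-D3(BJ)/def2-SVP in the gas phase, in free energy (harmonic, 1 M), above the separated molecules. The same switch with the low-mode treatment gives a barrier of 16.8 kcal/mol at ωB97M-V/def2-TZVP//B3LYP-D3(BJ)/def2-SVP in the gas phase, in free energy (low modes after Grimme, 1 M), above the separated molecules.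

So far every count began at the separated molecules. The two partners also form a complex at the reactant end of the path, and that minimum is a second starting point. Counted from there, the saddle point has a barrier of 11.0 kcal/mol at ωB97M-V/def2-TZVP//B3LYP-D3(BJ)/def2-SVP in the gas phase, in electronic energy, above the complex of the two partners. From the same minimum, the free-energy count shows a barrier of 13.0 kcal/mol at ωB97M-V/def2-TZVP//B3LYP-D3(BJ)/def2-SVP in the gas phase, in free energy (harmonic, 1 M), above the complex of the two partners.

Last, look at where the step leads. The path shows a reaction energy of -64.3 kcal/mol at ωB97M-V/def2-TZVP//B3LYP-D3(BJ)/def2-SVP in the gas phase, in electronic energy, between the minima at the two ends of the path. The geometry method shows a reaction energy of -56.9 kcal/mol at B3LYP-D3(BJ)/def2-SVP in the gas phase, in electronic energy, between the minima at the two ends of the path. The two sides show a reaction energy of -71.0 kcal/mol at ωB97M-V/def2-TZVP//B3LYP-D3(BJ)/def2-SVP in the gas phase, in electronic energy, between the separate, relaxed molecules of the two sides. The blind forecast of -52.0 kcal/mol for the reaction energy in electronic energy between the separate, relaxed molecules of the two sides at ωB97M-V/def2-TZVP//B3LYP-D3(BJ)/def2-SVP in the gas phase was 19.0 kcal/mol too high.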